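`CC(C)/[CH:2]=[S+:8]/[O-:1].C[Si](C)(C)[C:9]#[CH:4]>>CC(C)[C@H:2]1[S:8][O:1][CH:4]=[C:9]1[Si](C)(C)C`

`CC(C)/[CH:2]=[S+:8]/[O-:1].CC(C)(C)[C:9]#[CH:4]>>CC(C)[C@H:2]1[S:8][O:1][CH:4]=[C:9]1C(C)(C)C`

The two reactions drawn here belong to one class: read from left to right, each is a 1,3-dipolar cycloaddition of a sulfine (a thiocarbonyl oxide) to an alkyne.

Both the trimethylsilyl member and the tert-butyl member start from the same sulfine. Its carbon, C2, carries an isopropyl group and a hydrogen and is double-bonded to the sulfur S8; S8 is drawn with a positive charge and its oxygen, O1, with a negative charge. The partner in each reaction is a terminal alkyne, with C4 carrying the hydrogen and C9 carrying the substituent. Two bonds form in each reaction: C2-C9 and O1-C4. C2-S8 drops to a single bond, and the C9-C4 triple bond becomes a double bond. No atom is split off. The one change between the members is the group on C9: a trimethylsilyl group, attached through silicon, in the trimethylsilyl member, and a tert-butyl group, attached through its central carbon, in the tert-butyl member. In both, that group sits directly on an atom that takes on a new bond, C9 being one end of C2-C9. Each product is a neutral five-membered ring running C2, S8, O1, C4, C9 and closing back on C2. The isopropyl group stays on C2, C4 keeps its hydrogen, and the changed group stays on C9.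

Two barriers that lie 1.0 kcal/mol or less apart count as too close to call; the kind of energy and the medium stay the same throughout: electronic energy, in the gas phase; for either member a barrier is the height above the separated molecules; both levels are asked on one set of geometries, optimised at B3LYP-D3(BJ)/def2-SVP.

At B3LYP-D3(BJ)/def2-SVP the calculation gives 9.6 kcal/mol for the trimethylsilyl member and 14.9 kcal/mol for the tert-butyl member, a gap of 5.3 kcal/mol with the trimethylsilyl member as the lower.

At B3LYP-D3(BJ)/def2-TZVP, the trimethylsilyl member has a barrier of 17.9 kcal/mol and the tert-butyl member one of 23.5 kcal/mol; between the two lies a gap of 5.6 kcal/mol, the trimethylsilyl member being the lower.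

Going from B3LYP-D3(BJ)/def2-SVP to B3LYP-D3(BJ)/def2-TZVP, the barrier of the trimethylsilyl member moves by +8.3 kcal/mol, that of the tert-butyl member by +8.6 kcal/mol: the gap (the tert-butyl member's barrier less the trimethylsilyl member's) goes from +5.3 kcal/mol to +5.6 kcal/mol and so moves by 0.3 kcal/mol.

For the 562 pairs counted in this class, which 457 reactions make up, the sizes of the moves have these medians: 8.1 kcal/mol for a barrier, 0.6 kcal/mol for a gap; for eight of ten gaps the move is 1.0 kcal/mol or less; 276 of the pairs have a gap that is called at B3LYP-D3(BJ)/def2-SVP: at B3LYP-D3(BJ)/def2-TZVP the order is kept in 217 of these, turned round in none and too close to call in 59; this pair is among those counted.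

When a further pair of the class is taken up, the estimate of the gap at B3LYP-D3(BJ)/def2-TZVP is the gap at B3LYP-D3(BJ)/def2-SVP, to within 1.0 kcal/mol in eight cases of ten; the barriers themselves move at least twice as far: 8.1 kcal/mol in the median against 0.6 kcal/mol; how true either level is lies outside these numbers.

With 0.3 kcal/mol, the move of this pair's gap lies within the 1.0 kcal/mol that eight of ten keep; and the order stands: the lower barrier is the trimethylsilyl member's at B3LYP-D3(BJ)/def2-SVP and at B3LYP-D3(BJ)/def2-TZVP.

How often such an estimate holds was counted on some computed cases of the class; for further cases it may hold less often.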